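How high is the barrier for each of the two orientations in which `Cl[C:6]#[N+:1][N-:8]c1ccccc1` can add across the double bond of `CO[CH:5]=[CH2:3]`, and what separates them?

Start with the groups on the reacting atoms. In `Cl[C:6]#[N+:1][N-:8]c1ccccc1` three atoms stand in a row, C6, N1 and N8, with a chlorine on C6 and a phenyl group on N8. C6 is triply bonded to N1, N1 bears a formal positive charge and N8 a formal negative charge. In `[CH2:3]=[CH:5]OC` a methoxy group sits on C5, and C3 is a bare methylene end, joined to C5 by a double bond. Either end of the alkene can bond to C6, with the other end bonding to N8, so two orientations exist. Either way two new bonds form and a five-membered ring closes. C5-C3 drops to a single bond, and C6-N1 drops to a double bond.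

On the substituted carbon at carbon path, C6-C5 forms and N8-C3 forms. The product is `CO[C@@H:5]1[CH2:3][N:8](c2ccccc2)[N:1]=[C:6]1Cl`, with the methoxy-bearing carbon beside the chlorine-bearing carbon and the methylene carbon on N8. On the substituted carbon at nitrogen path, C6-C3 forms and N8-C5 forms. The product is `CO[C@H]1CC(Cl)=NN1c1ccccc1`, with the methoxy-bearing carbon on the phenyl-bearing nitrogen and the methylene carbon beside the chlorine-bearing carbon. Labelled in full, the two reactions are `Cl[C:6]#[N+:1][N-:8]c1ccccc1.CO[CH:5]=[CH2:3]>>CO[C@H:5]1[C:6](Cl)=[N:1][N:8](c2ccccc2)[CH2:3]1` and `Cl[C:6]#[N+:1][N-:8]c1ccccc1.CO[CH:5]=[CH2:3]>>CO[C@@H:5]1[N:8](c2ccccc2)[N:1]=[C:6](Cl)[CH2:3]1`.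

What would one expect from the drawings alone? The forecaster reasoned that the alkene would donate from its filled orbital into the empty orbital of its partner. It reasoned that the oxygen lone pair would push density to the far end of the double bond, and that the filled orbital should therefore be concentrated on C3. The forecaster thought that the empty orbital should be concentrated on C6. It argued that the chlorine would make C6 the more electrophilic end, and that the phenyl group would leave N8 the softer terminus. The forecaster reasoned that the best orbital match should join C6 to C3 and N8 to C5. The forecaster expected that the substituted carbon at nitrogen path would have the lower barrier. The forecaster guessed a value for the gap between the two barriers.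

The level is ωB97M-V/def2-TZVP//B3LYP-D3(BJ)/def2-SVP in the gas phase and the energies are given in electronic energy, unless something else is named; a barrier is counted from the separated molecules. On the two barriers, the blind forecast that the substituted carbon at nitrogen path would have the lower barrier holds: the barrier in electronic energy above the separated molecules at ωB97M-V/def2-TZVP//B3LYP-D3(BJ)/def2-SVP in the gas phase on the substituted carbon at nitrogen path, 3.8 kcal/mol, is lower than that on the substituted carbon at carbon path, 6.3 kcal/mol. The blind forecast of 4.0 kcal/mol for the gap by which the substituted carbon at nitrogen path would lie below the other, both barriers taken in electronic energy above the separated molecules at ωB97M-V/def2-TZVP//B3LYP-D3(BJ)/def2-SVP in the gas phase, came out 1.5 kcal/mol too large, which counts as a hit.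

The next question is what the two saddle points look like. By bond order is meant the Wiberg bond order in the IAO basis, by charge the IAO charge, at B3LYP-D3(BJ)/def2-SVP. The optimised structure in which C6 meets C5 has C6-C5 at 2.33 Å and N8-C3 at 2.44 Å at the transition state of the substituted carbon at carbon path. The optimised structure in which C6 meets C3 has C6-C3 at 2.41 Å and N8-C5 at 2.60 Å at the transition state of the substituted carbon at nitrogen path. Where do these structures stand along the path? The transition state is early in both paths.

For the verdict, the two barriers go side by side: the barrier in electronic energy above the separated molecules at ωB97M-V/def2-TZVP//B3LYP-D3(BJ)/def2-SVP in the gas phase of the substituted carbon at nitrogen path lies 2.5 kcal/mol below that of the substituted carbon at carbon path. The substituted carbon at nitrogen path is favoured over the substituted carbon at carbon path, of the paths computed.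

How do the charges on the reacting atoms compare? At the chlorine-bearing carbon, the charge on C6 at the transition state of the substituted carbon at carbon path, -0.06 e, and that at the transition state of the substituted carbon at nitrogen path, -0.06 e, are about the same. The methylene carbon carries -0.36 e on C3 at the transition state of the substituted carbon at carbon path and -0.38 e on C3 at the transition state of the substituted carbon at nitrogen path. The methoxy-bearing carbon shows 0.07 e on C5 at the transition state of the substituted carbon at carbon path and 0.08 e on C5 at the transition state of the substituted carbon at nitrogen path. The phenyl-bearing atom has -0.17 e on N8 at the transition state of the substituted carbon at carbon path and -0.19 e on N8 at the transition state of the substituted carbon at nitrogen path.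

A second pair of barriers completes the comparison of the saddle points: the barrier in electronic energy above the separated molecules at B3LYP-D3(BJ)/def2-SVP in the gas phase on the substituted carbon at carbon path, 2.1 kcal/mol, is higher than that on the substituted carbon at nitrogen path, -1.3 kcal/mol. The two products close the answer: the reaction energy in electronic energy between the separate, relaxed molecules of the two sides at ωB97M-V/def2-TZVP//B3LYP-D3(BJ)/def2-SVP in the gas phase on the substituted carbon at nitrogen path, -77.5 kcal/mol, is lower than that on the substituted carbon at carbon path, -71.2 kcal/mol.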